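We begin with the bonds to be made and broken, and for that we put the labelled step on the board: `O=[N+]([O-])c1ccc(/[C:6]([CH:9]=[CH2:7])=[CH:2]/[CH:5]=[C:4]=O)cc1>>O=[N+]([O-])c1ccc([C:6]2=[CH:9][CH2:7][C:4](=O)[CH:5]=[CH:2]2)cc1`. One bond forms, C4-C7, between the ketene carbon C4 and the methylene end C7. No bond breaks outright. C4-C5 drops to a single bond, C2-C6 drops to a single bond and C9-C7 drops to a single bond, while C5-C2 rises to a double bond and C6-C9 rises to a double bond. The step drawn here, read from left to right, is a six-electron ring closure of a dienylketene to a cyclohexa-2,4-dienone.

Let us look at what sits around these atoms. The new ring has six atoms: C4, C5, C2, C6, C9 and C7. C4 keeps its oxygen and ends up as a ketone carbon. A benzene ring with a nitro group in the para position stands on C6, and C6 is bonded to both C2 and C9. That aryl group is therefore on neither end of the new bond.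

To follow the bonds along the path we need a yardstick: by bond order is meant the Wiberg bond order in the IAO basis, by charge the IAO charge, at B3LYP-D3(BJ)/def2-SVP. Now our questions go up on the board. Does the closure run in one go, or does an intermediate lie on the way? How far has C4-C7 come at the saddle point, and where do the other five bonds stand there? Does charge shift at the two ends of the new bond? How high is the climb, and where does the step end?

Take the shape of the path to begin with. The path has a single stage. At the saddle point, the optimised structure has C4-C7 at 2.19 Å at the transition state, and the finished ring has C4-C7 at 1.53 Å at the product end of the path. C4-C7 stands at 28% of its change in bond order at the transition state, with a bond order of 0.29 for C4-C7. Along the chain, the three bonds bound for single-bond status show a bond order of 1.42 for C4-C5, a bond order of 1.47 for C2-C6 and a bond order of 1.61 for C9-C7. The remaining two show a bond order of 1.32 for C5-C2 and a bond order of 1.21 for C6-C9. The transition state is early.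

Next, the two ends of the new bond. The ketene end carries a charge of 0.45 e on C4 at the reactant end of the path and a charge of 0.41 e on C4 at the transition state. The methylene end carries a charge of -0.28 e on C7 at the reactant end of the path and a charge of -0.32 e on C7 at the transition state.

Now the height of the climb. Unless something else is named, an energy here is an electronic energy with zero-point energy at ωB97M-V/def2-TZVP on geometries from B3LYP-D3(BJ)/def2-SVP in the gas phase, and a barrier is counted from the minimum at the reactant end of the path. The calculation puts the step at a barrier in electronic energy with zero-point energy above the minimum at the reactant end of the path at ωB97M-V/def2-TZVP//B3LYP-D3(BJ)/def2-SVP in the gas phase that comes to 10.8 kcal/mol. For the end of the path, we write down a -26.2 kcal/mol reaction energy in electronic energy with zero-point energy between the minima at the two ends of the path at ωB97M-V/def2-TZVP//B3LYP-D3(BJ)/def2-SVP in the gas phase.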